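`C/[N:6]=[CH:4]/[CH:3]=[CH:2]\[O:9][C:7](=O)c1ccc([N+](=O)[O-])cc1>>C[N:6](/[CH:4]=[CH:3]\[CH:2]=[O:9])[C:7](=O)c1ccc([N+](=O)[O-])cc1`

`COc1ccc([C:7](=O)[O:9]/[CH:2]=[CH:3]\[CH:4]=[N:6]\C)cc1>>COc1ccc([C:7](=O)[N:6](C)/[CH:4]=[CH:3]\[CH:2]=[O:9])cc1`

The pair shown is made of two reactions of a single class: each time, from left to right as drawn, a 1,5-shift of an acyl group from oxygen to nitrogen.

The 4-nitrophenyl member and the 4-methoxyphenyl member share one chain of reacting atoms, N6, C4, C3, C2 and O9, with a methyl group on N6 and the carbonyl carbon C7 at the end of the chain. On the left-hand side of each reaction stands one open-chain molecule, an imine at the N6 end and an ester at the O9 end, with C7 bonded to O9. On the right-hand side stands one open-chain molecule again, an amide at N6 and an aldehyde at C2, with C7 bonded to N6. N6-C7 forms and O9-C7 breaks. Along the chain, N6-C4 drops to a single bond, C4-C3 rises to a double bond, C3-C2 drops to a single bond and C2-O9 rises to a double bond.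

The one group that differs is the substituted phenyl ring on C7. The 4-nitrophenyl member has a nitro group on that ring and the 4-methoxyphenyl member has a methoxy group, each on the ring carbon para to the one bonded to C7. On both sides of each reaction the ring sits directly on C7, an atom whose bonds change, and the nitro or methoxy group stands further off, across the ring.

One definition serves both members: right-hand side less left-hand side, taken between the reactant and the product, each at its lowest located minimum; the four numbers rest on the structures optimised at B3LYP-D3(BJ)/def2-SVP, on which the harmonic frequencies are computed at the same level; which member has the lower, that is the more negative, reaction energy is said only for differences above 1.0 kcal/mol; the four reaction energies are computed at B3LYP-D3(BJ)/def2-SVP for the gas phase; the conditions behind a free energy are an ideal gas at 1 atm for each molecule, and 298.15 K.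

Taken in electronic energy, the reaction energy is -6.3 kcal/mol in the 4-nitrophenyl member's case and -6.9 kcal/mol in the 4-methoxyphenyl member's, 0.6 kcal/mol from each other: no lower member is named.

For the reaction energy in free energy the calculation returns -4.7 kcal/mol for the 4-nitrophenyl member and -6.0 kcal/mol for the 4-methoxyphenyl member; the two differ by 1.3 kcal/mol, with the 4-methoxyphenyl member the lower.

The 4-methoxyphenyl member's reaction energy less the 4-nitrophenyl member's equals the energy of an exchange on paper, in which the 4-methoxyphenyl member's reaction runs forwards and the 4-nitrophenyl member's backwards.

Between electronic energy and free energy the shifts in reaction energy are +1.6 kcal/mol for the 4-nitrophenyl member, +0.9 kcal/mol for the 4-methoxyphenyl member; the difference reads -0.6 kcal/mol in electronic energy and -1.3 kcal/mol in free energy and so changes by 0.7 kcal/mol.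

In this class, where 168 pairs of 147 reactions are counted, this change of the kind of energy shifts a reaction energy by 1.5 kcal/mol and the difference within a pair by 0.6 kcal/mol, median sizes; in eight pairs out of ten the difference changes by at most 1.1 kcal/mol; a lower member is named in electronic energy in 107 pairs; in free energy that member stays lower in 98, gives way in none, and the call is too close in 9; this pair is one of the pairs counted for the class.

For a pair of the class that was not counted, the difference in free energy can be put equal to the one in electronic energy, a rule that is off by 1.1 kcal/mol or less eight times out of ten; of the 107 ranked pairs the ranking survives in 98; one reaction energy alone shifts by 1.5 kcal/mol in the median, at least double the 0.6 kcal/mol of a difference; the 1.1 kcal/mol reflects how the differences scatter, not how accurate the harmonic treatment is.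

Held against that rule, this pair's difference changes by 0.7 kcal/mol, within the rule's 1.1 kcal/mol; and a ranking is possible in free energy (the 4-methoxyphenyl member lower) but not in electronic energy.

How often such an estimate holds was counted on some computed cases of the class; for further cases it may hold less often.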